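Both paths start from the same two molecules, `O=[C:5]=[C:1](F)F` and `Clc1ccccc1C[C:8]#[CH:6]`. The small molecule has oxygen on C5 and two fluorines on C1. In the other molecule a triple bond joins C6, which bears hydrogen, to C8, which bears the chlorobenzyl group. Both products are four-membered rings that hold a carbonyl group, a carbon with two fluorines and a double bond between two ring carbons. On both paths C1-C5 drops to a single bond, and C6-C8, a triple bond in the reactant, is a double bond in each product.

What has to be known next is where the paths part. They part over which carbon of the triple bond meets C5. One path is drawn as `O=[C:5]=[C:1](F)F.Clc1ccccc1C[C:8]#[CH:6]>>O=[C:5]1[C:1](F)(F)[C:8](Cc2ccccc2Cl)=[CH:6]1`: the unsubstituted carbon goes to the carbonyl carbon, C5-C6 forms and C1-C8 forms. The rival is drawn as `O=[C:5]=[C:1](F)F.Clc1ccccc1C[C:8]#[CH:6]>>O=[C:5]1[C:1](F)(F)[CH:6]=[C:8]1Cc1ccccc1Cl`: the substituted carbon goes to the carbonyl carbon, C5-C8 forms and C1-C6 forms.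

For the numbers ahead, the charges are IAO charges and the bond orders are of Wiberg's kind, in the IAO basis, at B3LYP-D3(BJ)/def2-SVP. The drawings leave the rest open. How far has each new bond come at each transition state? How high is each barrier? Do the two barriers stand apart at all?

Take the unsubstituted path. What does its transition state look like? The optimised structure has 2.77 Å for C1-C8 and 1.95 Å for C5-C6 at the transition state of the unsubstituted carbon to carbonyl carbon path. Which of the two bonds has come further? C5-C6 is further along than C1-C8 at the transition state of the unsubstituted carbon to carbonyl carbon path.

The same questions go to the rival. Its computed structure has 2.75 Å for C1-C6 and 1.90 Å for C5-C8 at the transition state of the substituted carbon to carbonyl carbon path. Which bond has come further there? C5-C8 is further along than C1-C6 at the transition state of the substituted carbon to carbonyl carbon path. And where do these structures stand between reactants and product? The transition state is early in both paths.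

Energies come next, and the setting, unless another is named: electronic energy, ωB97M-V/def2-TZVP//B3LYP-D3(BJ)/def2-SVP, the gas phase, with a barrier measured from the separated molecules. How high does each path reach? In the calculation, the barrier in electronic energy above the separated molecules at ωB97M-V/def2-TZVP//B3LYP-D3(BJ)/def2-SVP in the gas phase on the substituted carbon to carbonyl carbon path, 6.7 kcal/mol, and that on the unsubstituted carbon to carbonyl carbon path, 6.4 kcal/mol, are about the same. Is the gap wide enough to rank the paths? The barrier in electronic energy above the separated molecules at ωB97M-V/def2-TZVP//B3LYP-D3(BJ)/def2-SVP in the gas phase of the unsubstituted carbon to carbonyl carbon path and that of the substituted carbon to carbonyl carbon path lie 0.3 kcal/mol apart, which counts as about the same. Can a name be put on either path? The unsubstituted carbon to carbonyl carbon path and the substituted carbon to carbonyl carbon path lie too close to name a winner.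

What, then, sets the two transition states apart? Start with C1, the atom that bonds to a different partner on each path. The charge on C1 at the transition state of the unsubstituted carbon to carbonyl carbon path, 0.36 e, is more negative than that at the transition state of the substituted carbon to carbonyl carbon path, 0.39 e. And C5? The charge on C5 at the transition state of the substituted carbon to carbonyl carbon path, 0.26 e, and that at the transition state of the unsubstituted carbon to carbonyl carbon path, 0.27 e, are about the same. The carbons of the triple bond come next. The unsubstituted path shows -0.18 e on C6 at the transition state of the unsubstituted carbon to carbonyl carbon path and 0.09 e on C8. The substituted path shows -0.13 e on C6 at the transition state of the substituted carbon to carbonyl carbon path and 0.04 e on C8.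

What about the products? One path comes to a reaction energy of -74.7 kcal/mol in electronic energy between the separate, relaxed molecules of the two sides at ωB97M-V/def2-TZVP//B3LYP-D3(BJ)/def2-SVP in the gas phase on the unsubstituted carbon to carbonyl carbon path. The other comes to a reaction energy of -73.7 kcal/mol in electronic energy between the separate, relaxed molecules of the two sides at ωB97M-V/def2-TZVP//B3LYP-D3(BJ)/def2-SVP in the gas phase on the substituted carbon to carbonyl carbon path.

One question remains: how do the barriers compare at the level used for the geometries? There, the barrier in electronic energy above the separated molecules at B3LYP-D3(BJ)/def2-SVP in the gas phase on the substituted carbon to carbonyl carbon path, 2.0 kcal/mol, and that on the unsubstituted carbon to carbonyl carbon path, 1.7 kcal/mol, are about the same.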